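`C[C@@H:2]1[CH:3]=[C:7](c2ccc([N+](=O)[O-])cc2)[CH2:8][O:9][C:6]1=O`

The drawing puts a methyl group and one hydrogen on C2, a para-nitrophenyl group on C7, and two hydrogens on C8, the methylene carbon that carries the ring oxygen O9: `C[C@@H:2]1[CH:3]=[C:7](c2ccc([N+](=O)[O-])cc2)[CH2:8][O:9][C:6]1=O>>C/[CH:2]=[CH:3]/[C:7](c1ccc([N+](=O)[O-])cc1)=[CH2:8].O=[C:6]=[O:9]`. As drawn, from left to right, this step is a retro-hetero-Diels-Alder loss of carbon dioxide from a 3,6-dihydro-2-pyranone to a diene. The reactant is a six-membered ring of C2, C3, C7, C8, O9 and C6, with its one carbon-carbon double bond between C3 and C7. C3 bears one hydrogen, and C7 bears none. C6 is the carbonyl carbon of the ring ester group, bonded to C2, to O9 and to the exocyclic oxygen. C2 carries four different substituents and is drawn as a stereocentre. Two bonds break: C2-C6 and C8-O9. C6, O9 and the exocyclic oxygen make up the carbon dioxide on the right of the arrow, and in it O9-C6 rises to a double bond. The four carbons C2, C3, C7 and C8 make up the chain of the diene. C2-C3 rises to a double bond, C7-C8 rises to a double bond, and C3-C7 drops to a single bond. In the diene, C8 is a terminal methylene carbon and C7 is the branch point bearing the para-nitrophenyl group. The double bond between C2 and C3 is drawn trans, with the methyl group and C7 on opposite sides, and C2 is no longer a stereocentre. The barriers told here are electronic energies, all at B3LYP-D3(BJ)/def2-SVP; a solvent model enters by single points alone, on the geometries optimised in the gas phase; every barrier is taken from the reactant at its lowest located minimum. For this step a barrier of 38.8 kcal/mol in a conductor-like polarizable continuum model of acetonitrile stands beside one of 39.2 kcal/mol in the SMD (solvation model based on density) continuum model of acetonitrile: the change of model shifts the barrier by +0.4 kcal/mol. Taking the 493 counted steps of the class together, the median of the shifts is +0.7 kcal/mol, and +0.3 kcal/mol to +1.1 kcal/mol is the span of eight in ten; this step, itself counted, lies within that span. Turning to a further step of this class, to get the barrier in the SMD model of acetonitrile, add 0.7 kcal/mol to the one in the conductor-like model of acetonitrile; the margin on that is 0.4 kcal/mol, the farthest that the span runs from its median; the margin takes up the spread of the shift: how near a continuum model comes to a real solvent is another matter; the margin of this class is larger than half of its median shift (0.4 kcal/mol against 0.7 kcal/mol): in eight of ten counted steps the barrier shifts the same way, by +0.3 kcal/mol at one end and +1.1 kcal/mol at the other. Carried out on this step, the rule gives 38.8 kcal/mol plus 0.7 kcal/mol, that is 39.5 kcal/mol; in the SMD model of acetonitrile the calculation finds 39.2 kcal/mol; the gap, 0.3 kcal/mol, lies inside the margin; without the 0.7 kcal/mol of the rule the gap is 0.4 kcal/mol.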